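The drawn reaction has three partners: `C(Oc1cc(cc([C@@](CC)(CO)[OH:9])c1)F)C#Cc1ccccn1.[C:1](C(C)C)(=O)[n+:3]1ccc(cc1)N1CCCC1.C([C:5](=O)[O-:6])(C)C>>c1(OCC#Cc2ncccc2)cc([C@](CO)(CC)[O:9][C:1](C(C)C)=O)cc(F)c1.O=[C:5](C(C)C)[OH:6].c1[n:3]ccc(c1)N1CCCC1`. In the substrate, O9 bears H9 and stands on a carbon that also carries an ethyl group, a hydroxymethyl group and an aryl ring. In the isobutyryl pyrrolidinopyridinium, the acyl carbon C1 is bonded to the ring nitrogen N3, which bears the positive charge. The isobutyrate bears the negative charge on O6. In the products, O9 is bonded to C1 in an ester group, O6 bears the former H9, and N3 stands in a neutral ring. O9-C1 and H9-O6 form, while C1-N3 and O9-H9 break.

The drawing shows an acyl transfer from an acyl pyridinium ion to an alcohol, with a carboxylate taking the proton.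

What height should the barrier have? The forecaster was shown the drawings, the changing bonds, the method and what was asked, but no number. The forecaster reasoned that the pyrrolidino group would stabilise the cation and leave C1 less electrophilic. It reasoned that the isopropyl group on C1 and the substituents around the carbinol carbon would make the forming O9-C1 bond difficult. The forecaster argued that charge separation would add no penalty, since the step would neutralise the ion pair. It expected strong electrostatic attraction in the reactants, and it expected part of that attraction to be given up as the carboxylate reorganised. The forecaster concluded that a balance of these contributions would fix the barrier.

Where should H9 stand at the saddle point? The forecaster reasoned that a carboxylate was a much weaker base than an alkoxide, and that the proton could not move far before O9 engaged C1. It reasoned that substantial O9-C1 bonding would give the hydroxyl group oxonium character and make it very acidic. The forecaster expected the proton to be shared and past the midpoint toward O6.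

Now the calculation. A neural network potential named OrbMol v2 yielded energies and coordinates. The potential imitates ωB97M-V with def2-TZVPD. A small network taught on like steps at the potential's target DFT level adjusted the electronic energies and left the geometries unchanged. Gas-phase electronic energy is meant, measured from the reactant-side minimum; at the reactant end the molecules lie together as one complex.

How high does the barrier lie? For this step the computation yields an activation barrier of 9.6 kcal/mol. The blind guess of 15.0 kcal/mol for the barrier ended up 5.4 kcal/mol too high. The step as a whole carries an energy of reaction of -10.3 kcal/mol between the minima at either end, with the products still together as one complex. The start is one located arrangement of the partners, in one conformer, which need not be the lowest.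

What do the bonds at C1 look like? Bond orders are of Wiberg's kind, from GFN2-xTB. The forming bond shows O9-C1 of length 1.94 Å at the saddle, with an O9-C1 bond order of 0.35. The ester group has O9-C1 of length 1.36 Å at the path's product end. The bond to the ring nitrogen has C1-N3 of length 1.48 Å at the start of the path, and next comes a C1-N3 distance of 1.54 Å at the saddle point. The same bond carries a C1-N3 bond order of 0.81.

Where does the proton stand? The acid formed in the step has H9-O6 measuring 0.98 Å at the path's product end. The optimised saddle structure has H9-O6 of length 1.09 Å at the saddle. The forecast of 1.15 Å for H9-O6 came out 0.06 Å too long. The two bonds to the proton carry an H9-O6 bond order of 0.60 and an O9-H9 bond order of 0.22. Within the carboxylate, the computation finds a C5-O6 bond order of 1.27.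

One bond remains. The hydroxyl bond of the substrate has an O9-H9 distance of 1.01 Å at the path's reactant end, and next comes an O9-H9 distance of 1.38 Å at the saddle. The forecast of 1.28 Å for O9-H9 was 0.10 Å too short. The electronic energies include no zero-point energy, and a hydrogen moves in this step. At the end of this path the pyridine has left the carbon; a shallow tetrahedral adduct on the way is not ruled out at the reference level.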